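A: `C[C:3]1=[CH:7][CH:10](O)[NH:1][O:13]1>>[H]/[O+]=[CH:10]\[NH:1][O-:13].C[C:3]#[CH:7]` is the first reaction and `C[C:4]1=[N:5][N:14]=[C:9](N)[C:11]1=O>>C[C-:4]=[N+:5]=[N:14][C:9](N)=[C:11]=O` is the second reaction.
B: Take the first reaction. What goes in?
A: One molecule, `C[C:3]1=[CH:7][CH:10](O)[NH:1][O:13]1`. It is a ring of five atoms, and going round it reads C3, C7, C10, N1, O13 and back to C3. C3 bears a methyl group and is drawn with a double bond to C7. C10 bears a hydroxyl group and one hydrogen. N1 carries a hydrogen and is bonded to C10 and to O13.
B: Which ring bonds are given up?
A: Two. C3-O13 breaks, and C10-C7 breaks. Both of these bonds tie the pair C3 and C7 to the other three ring atoms. That pair leaves with its methyl group as propyne, `C[C:3]#[CH:7]`. C3-C7 is drawn double in the ring and triple in the alkyne.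
B: And the other three ring atoms?
A: C10, N1 and O13 stay joined in a chain, `[H]/[O+]=[CH:10]\[NH:1][O-:13]`. The hydroxyl oxygen on C10 keeps its hydrogen, is now drawn with a double bond to C10 and carries a formal positive charge. O13, no longer attached to C3, carries the formal negative charge.
B: How high is the barrier, and in which kind of energy?
A: All barriers here stand at ωB97M-V/def2-TZVP on geometries from B3LYP-D3(BJ)/def2-SVP in the gas phase; each barrier is counted from the minimum at the reactant end of the path. The frequencies at B3LYP-D3(BJ)/def2-SVP give the zero-point and thermal terms; the temperature is 298.15 K.
A: From electronic energy to free energy, the first reaction's barrier in kcal/mol reads 72.3, 68.6 (zero-point energy added), 69.3 (enthalpy), 67.7 (free energy, harmonic, 1 atm), 67.8 (free energy, low modes after Grimme, 1 M).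
B: Now the second reaction. What goes in there?
A: Again one molecule, `C[C:4]1=[N:5][N:14]=[C:9](N)[C:11]1=O`, and again a ring of five atoms: C4, N5, N14, C9, C11 and back to C4. C4 bears a methyl group and is drawn with a double bond to N5. N5 and N14 are neighbours, joined by a drawn single bond. N14 is drawn with a double bond to C9, and C9 bears an amino group. C11 is the ring carbonyl carbon, bonded to C9 on one side and to C4 on the other.
B: Which bonds change?
A: One ring bond is given up: C11-C4 breaks. Nothing leaves; the ring opens to the chain `C[C-:4]=[N+:5]=[N:14][C:9](N)=[C:11]=O`. Along that chain N14-N5 rises to a double bond, C9-N14 drops to a single bond, and C11-C9 rises to a double bond. C4 keeps its methyl group and its drawn double bond to N5, and now carries a formal negative charge; N5 carries the positive one. C11 ends with a double bond to C9 and a double bond to its oxygen, a ketene end, with the amino group still on C9.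
B: And its barrier, told in the same five kinds of energy?
A: The second reaction's barrier in kcal/mol: electronic energy 72.1; with zero-point energy 69.6; enthalpy 70.0; free energy (harmonic, 1 atm) 68.7; free energy (low modes after Grimme, 1 M) 68.9.
B: What do the two drawings share?
A: Each starting molecule is a five-membered ring with a methyl group on a ring carbon that is drawn with a double bond. Each ring holds two neighbouring heteroatoms. Each product side is drawn with one formal positive and one formal negative charge, and each starting side is drawn uncharged.
B: And where do they part?
A: The heteroatom pair is nitrogen and oxygen in the first reaction, two nitrogens in the second reaction. The first ring bears a hydroxyl group on a carbon with four single bonds. The second ring bears an amino group and a carbonyl oxygen, and every ring atom in it is drawn with a double bond. The one ring gives up two bonds and ends in two fragments; the other gives up one and ends in an open chain.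
B: How does that sort the pair?
A: Sorted by what goes in and what comes out, the first reaction turns one molecule into two, the second reaction one into one; in neither is a hydrogen among the atoms whose bonds form or break.
B: What does zero-point energy do to each barrier?
A: In the calculation, zero-point energy shifts the first reaction's barrier by -3.7 kcal/mol and the second reaction's by -2.5 kcal/mol; 1.2 kcal/mol lies between the two steps, and the lower one is the first reaction's.
B: And the step from enthalpy to free energy?
A: From enthalpy to free energy (harmonic, 1 atm) the first reaction's barrier shifts by -1.6 kcal/mol and the second's by -1.3 kcal/mol: the two steps are about the same.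
B: Where do these zero-point steps stand among other computed reactions of the same kinds?
A: -3.7 kcal/mol is the first reaction's zero-point step; the 1,588 computed reactions in which one molecule ends as more have a median of -4.2 kcal/mol, with the first tenth at -6.1 kcal/mol and the last at -2.3 kcal/mol: it lies between the two tenths. Among the 5,363 computed reactions in which one molecule stays one the zero-point step has a median of -2.2 kcal/mol and its first and last tenth at -3.9 kcal/mol and -0.9 kcal/mol: the second reaction's, -2.5 kcal/mol, lies between these two tenths.
B: The last entry of each walk changes the standard state. What does that change do here?
A: Moving the standard state from 1 atm to 1 M leaves both free-energy barriers as they are: in each reaction one species goes in and one saddle point comes out.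
B: Which barrier stands where at the two ends of the walk?
A: Side by side, in electronic energy the two barriers lie within 1.0 kcal/mol of each other; in free energy (low modes after Grimme, 1 M) the second reaction's is the higher by 1.1 kcal/mol.
B: How often does the zero-point step fall this way across many pairs?
A: The zero-point step is the lower for the reaction whose molecule ends as more, as in 66 of 100 pairs of this kind.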